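At the reactant end of the path stand a diazo compound with an acetyl group and an imine with a trifluoromethyl group, and the step as drawn is `CC(=O)[CH:5]=[N+:1]=[N-:3].FC(F)(F)[N:8]=[CH2:6]>>CC(=O)[C@H:5]1[N:1]=[N:3][N:8](C(F)(F)F)[CH2:6]1`. The step drawn here, read from left to right, is a 1,3-dipolar cycloaddition of a diazo compound to an imine.

In the diazo compound, C5 carries the acetyl group and one hydrogen and is joined by a double bond to N1, which is joined in turn to the terminal N3. As drawn, N1 has the positive formal charge and N3 the negative one. In the imine, N8 carries the trifluoromethyl group and is joined by a double bond to C6, a methylene end. Two bonds form, C5-C6 and N3-N8, and each links one molecule to the other. C5, N1, N3, N8 and C6 then make up a five-membered ring. C6-N8 drops to a single bond, and so does C5-N1. In the drawn product, N1 and N3 are joined by a double bond within the ring and carry no formal charge, the acetyl group stays on C5, and the trifluoromethyl group stays on N8.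

The two new bonds are the ones to follow from here on, through the atoms C5, C6, N3 and N8. For the reading of them, bond orders are Wiberg bond orders in the IAO basis. For the height of the path, energies are given in electronic energy at B3LYP-D3(BJ)/def2-SVP in the gas phase, unless something else is named, and a barrier is counted from the complex of the two partners.

How high is the transition state on the way to the new ring? The calculation gives a 20.9 kcal/mol barrier in electronic energy above the complex of the two partners at B3LYP-D3(BJ)/def2-SVP in the gas phase. Right beside it stands a 20.0 kcal/mol barrier in electronic energy above the complex of the two partners at ωB97M-V/def2-TZVP//B3LYP-D3(BJ)/def2-SVP in the gas phase.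

Where along the path does that transition state lie? The transition state comes at 35% of the stretch of the path in which the bonds change. Judged by how far the bond changes have come, the transition state is early. Its reacting atoms form a ring of five atoms, and it is s-trans: the oxygen of the carbonyl group on C5 is on the side of its bond to C5 away from the double bond C5-N1.

Do C5-C6 and N3-N8 change together, or one after the other? Along the path C5-C6 changes before N3-N8. C5-C6 is half changed at 35% of the stretch of the path in which the bonds change, and N3-N8 is half changed at 56% of that stretch. Which of the two has come further at the transition state? At the transition state, N3-N8 is less advanced than C5-C6. The path has a single stage.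

Now the atoms C5 and C6, and with them N3 and N8. 51% into the stretch of the path in which the bonds change, the electronic energy at B3LYP-D3(BJ)/def2-SVP in the gas phase stands at 14.6 kcal/mol above the complex of the two partners; C5-C6 is 1.66 Å long (bond order 0.84), N3-N8 is 2.12 Å long (0.49). Then N3 and N8 are the pair to watch. 97% into that stretch the energy stands at -3.6 kcal/mol; C5-C6 is 1.54 Å long (bond order 0.97), N3-N8 is 1.43 Å long (1.02). The point at 97% of that stretch is not the path's end: its energy stands 7.7 kcal/mol above the minimum at the product end of the path. The step has a reaction energy of -11.3 kcal/mol in electronic energy between the minima at the two ends of the path at B3LYP-D3(BJ)/def2-SVP in the gas phase.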